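Which bonds change in the step `C1(c2cc(F)c(Nc3cc(n4ncc(C#N)c4n3)NC3CC3)[c:6]c2N(C[CH:4]=[CH2:7])C(=O)C)CC1>>n12c(cc(nc2c(cn1)C#N)Nc1c(cc(C2CC2)c2[c:6]1[C@H:4](CN2C(C)=O)[CH2:7])F)NC1CC1`, and how high is its barrier? In the reactant, C6 is the ring carbon that bears the unpaired electron. It stands between the ring carbon carrying the amide nitrogen and the ring carbon carrying the secondary amino group. The amide nitrogen bears an acetyl group and an allyl group. C4 is the inner alkene carbon of that allyl group, and C7 is its terminal methylene carbon. A cyclopropyl group sits on the ring carbon on the other side of the amide nitrogen. One bond must be made: C4-C6 forms. C7-C4 becomes a single bond, and C7 bears the unpaired electron in the product. As drawn, the step is a five-membered ring closure by an aryl radical on an allyl group.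

The forecaster reasoned that the radical at C6 was very reactive and unstabilized. It expected a strongly exothermic step with an early transition state, and it expected the forming C4-C6 bond to remain long there. It judged that the short tether would cost some reorganisation, and that the intramolecular attack would limit the entropy penalty.

Now the transition state. In the calculation the saddle point has a C4-C6 length of 2.33 Å at the saddle, with a C7-C4 distance of 1.34 Å in the transition state. The guess of 2.29 Å for C4-C6 proved 0.04 Å too short. The alkene carbons show C7-C4 of length 1.32 Å at the start of the path. The closed ring has C4-C6 measuring 1.52 Å at the path's product end, next to a C7-C4 distance of 1.48 Å at the end of the path.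

How large is the barrier? Values are gas-phase free energy (298 K and 1 atm, Grimme's treatment of low modes), counted from the minimum at the start of the path. A neural network potential named OrbMol v2 provided both energies and geometries. The step has a 5.6 kcal/mol barrier. The blind guess of 6.5 kcal/mol for the barrier lay 0.9 kcal/mol too high. The balance of the step is a reaction energy that comes to -30.0 kcal/mol from the first minimum to the last. One starting conformer stands behind the barrier. The potential mimics ωB97M-V with def2-TZVPD.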